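Which bonds change between the two sides of this step, and what sits at the atoms involved?

Start with the groups on the reacting atoms, in the reaction as drawn: `C[N+:5]([B-:1](F)(F)[CH2:2][C:4](c1ccncc1)=[CH2:8])=[CH2:9]>>C[N:5]([B:1](F)F)[CH2:9][CH2:8][C:4](c1ccncc1)=[CH2:2]`.

The step drawn here, read from left to right, is a transfer of the allyl group from boron to the imine carbon within the adduct of an allylborane with an imine, over a ring of six, giving an aminoborane.

On the left stands a single molecule in which boron and nitrogen are bonded to each other, B1 with a formal negative charge and N5 with a formal positive one. Two fluorines sit on B1, and a methyl group sits on N5. N5 is doubly bonded to the methylene carbon C9, and that double bond is the imine of the adduct. B1 also holds the methylene carbon C2, and C2 is bonded to C4. C4 carries a pyridine ring, joined through the ring carbon opposite the ring nitrogen, and it is doubly bonded to the methylene carbon C8.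

On the right stands a single molecule again, the aminoborane, with no formal charge on B1 or N5. One new carbon-carbon bond is present: C8-C9 forms, joining the two methylene carbons at the ends of the chain on the left. One bond is gone: C2-B1 breaks. B1 has four bonds on the left and three on the right. C4-C2 rises to a double bond, and C2 is the methylene end of the alkene on the right. C8-C4 drops to a single bond, and N5-C9 drops to a single bond.

In this class one molecule becomes another; a single level serves throughout, B3LYP-D3(BJ)/def2-SVP in the gas phase, for geometries and harmonic frequencies too; both reaction energies are differences between the reactant and the product, each at its lowest located minimum, product side less reactant side; each species counts as an ideal gas at 1 atm, 298.15 K; what is called the entropy term is minus the temperature times the change of entropy: plus where entropy is lost, minus where it is gained.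

For this step the calculation gives a reaction energy of -23.5 kcal/mol in electronic energy and of -21.6 kcal/mol in free energy: its correction is +1.9 kcal/mol.

The number of molecules stays the same, so translation and nearly all rotation carry over: the entropy term alone comes to +0.3 kcal/mol; zero-point energy and thermal enthalpy make up the other +1.6 kcal/mol of the correction.

Leaving the class aside and counting all 17,607 computed steps in which one molecule becomes another, none larger than 26 non-hydrogen atoms, the corrections centre on a median of +0.1 kcal/mol, with four in five between -1.6 kcal/mol and +3.1 kcal/mol; for a step whose class is not counted, that gives the rule by the count of molecules: the electronic reaction energy as it stands, margin 3.0 kcal/mol.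

Within the class, over 192 counted steps, the correction has its median at +1.5 kcal/mol; +0.5 kcal/mol to +2.6 kcal/mol holds four of five; the step told here stands inside that range.

To estimate the reaction energy in free energy of a further step of this class, add 1.5 kcal/mol to its electronic reaction energy and allow a margin of 1.1 kcal/mol (how far that range reaches from its median: at least four in five of the counted steps stay within that margin); the margins told here describe the correction's spread, not the reaction energy's accuracy; 1.1 kcal/mol on a median correction of 1.5 kcal/mol: more than half: what the class adds for a further step is the direction of the correction more than a number.

Here the rule by the count of molecules leaves -23.5 kcal/mol as it stands, and the calculation gives -21.6 kcal/mol: a gap of 1.9 kcal/mol, inside that rule's margin of 3.0 kcal/mol.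

The class's rule yields -23.5 kcal/mol plus 1.5 kcal/mol, that is -22.0 kcal/mol, and leaves 0.4 kcal/mol to the computed -21.6 kcal/mol: inside the class's margin of 1.1 kcal/mol; the nearer estimate is the class's.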